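In `C[C:4]#[N+:3][CH-:7][C:5](C1OCCO1)=[CH2:8]>>C[C:4]1=[N:3][CH:7]=[C:5](C2OCCO2)[CH2:8]1`, the bond to be made is C4-C8, and no bond has to be broken outright. As drawn, from left to right, this step is a 1,5-electrocyclisation of a C-vinyl nitrile ylide.

What is the molecule on the left? It is an open chain with two formal charges, a plus on N3 and a minus on C7. C4 carries a methyl group and a triple bond to N3. C7 is bonded to N3 and to C5, and it bears one hydrogen. C5 carries a five-membered ring of three carbons and two oxygens, attached through the carbon that stands between the two oxygens. C5 also has a double bond to C8, a methylene end.

What is the molecule on the right? It is neutral, and it holds a new five-membered ring of the atoms C4, N3, C7, C5 and C8, with nitrogen as its one heteroatom.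

Which bonds between these atoms are drawn differently on the two sides? C4-N3, triple on the left, is drawn double on the right. C7-C5 rises to a double bond. C5-C8 drops to a single bond. C8 now stands between C5 and C4 as the methylene of the ring.

Only the level of the energy changes: the geometries are those of B3LYP-D3(BJ)/def2-SVP; each reaction energy is taken between the reactant and the product, each at its lowest located minimum; the comparison is of electronic energies in the gas phase.

This step's reaction energy is -42.1 kcal/mol at B3LYP-D3(BJ)/def2-SVP and -51.5 kcal/mol at ωB97M-V/def2-TZVP; that is a shift of -9.4 kcal/mol.

Among the 99 steps counted for this class, shifts run from -9.8 kcal/mol to -7.5 kcal/mol in eight cases of ten, with a median of -8.9 kcal/mol; this step, one of those counted, lies inside that span.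

With a further step of this class in hand, its reaction energy at B3LYP-D3(BJ)/def2-SVP less 8.9 kcal/mol stands for the one at ωB97M-V/def2-TZVP, allowing 1.4 kcal/mol, as far as that span reaches from the median; the margin is on the shift between the two levels alone, not on how accurate either level is.

Worked on this step, -42.1 kcal/mol less 8.9 kcal/mol makes -51.0 kcal/mol; at ωB97M-V/def2-TZVP the calculation gives -51.5 kcal/mol; 0.5 kcal/mol apart, inside the margin.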